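Look at what sits on the reacting atoms in `C/[N:4]=[N+:2](\C)[N-:8]C(=O)C(F)(F)F.CC(C)[C:3]#[CH:1]>>CC(C)[C:3]1=[CH:1][N:8](C(=O)C(F)(F)F)[N:2](C)[N:4]1C`. N4 carries a methyl group, N2 next to it carries a second one, and N8 at the other end of the chain carries the trifluoroacetyl group. On the alkyne, C3 bears the isopropyl group and C1 bears a hydrogen. What must change? N4-C3 forms and N8-C1 forms in the same step, N4-N2 drops to a single bond, and C1-C3 drops from a triple to a double bond. The product as drawn holds a five-membered ring with three nitrogens in a row. The step drawn here, read from left to right, is a 1,3-dipolar cycloaddition of an azimine to an alkyne.

How high would you put the climb from these structures? The forecaster pictured the dipole's highest occupied orbital feeding the alkyne's empty pi orbital. The forecaster reasoned that the trifluoroacetyl group would pull density from N8 and slow the reaction somewhat. It expected further cost from an unactivated alkyne, some asynchronicity and lost conjugation between N8 and the carbonyl at the transition state. And the energy of the whole step? The forecaster reasoned that trading two pi bonds for two sigma bonds would be strongly favourable. It expected a penalty against that from three adjacent nitrogen lone pairs, lost delocalization in the dipole and partly compromised amide conjugation.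

Now to the calculation. Energies are given in electronic energy at ωB97M-V/def2-TZVP//B3LYP-D3(BJ)/def2-SVP in the gas phase, unless something else is named, and a barrier is counted from the separated molecules. So how high is the climb? The calculation puts the step at a barrier in electronic energy above the separated molecules at ωB97M-V/def2-TZVP//B3LYP-D3(BJ)/def2-SVP in the gas phase that comes to 12.5 kcal/mol. The blind forecast of 15.0 kcal/mol for the barrier in electronic energy above the separated molecules at ωB97M-V/def2-TZVP//B3LYP-D3(BJ)/def2-SVP in the gas phase came out 2.5 kcal/mol too high.

What happens if you keep the geometries and change the level? In the calculation, the barrier in electronic energy above the separated molecules in the gas phase, always with the saddle point and the minima on both sides as optimised at B3LYP-D3(BJ)/def2-SVP, comes to 5.8 kcal/mol at B3LYP-D3(BJ)/def2-SVP, 10.6 kcal/mol at PBE0-D3(BJ)/def2-TZVP, 8.8 kcal/mol at ωB97X-D/def2-SVP and 12.5 kcal/mol at ωB97M-V/def2-TZVP. Take the geometry's own level as your reference: in electronic energy in the gas phase, the change from B3LYP-D3(BJ)/def2-SVP to PBE0-D3(BJ)/def2-TZVP//B3LYP-D3(BJ)/def2-SVP raises the barrier, counted from the separated molecules, by 4.8 kcal/mol. Next to that, in electronic energy in the gas phase, the change from B3LYP-D3(BJ)/def2-SVP to ωB97X-D/def2-SVP//B3LYP-D3(BJ)/def2-SVP raises the barrier, counted from the separated molecules, by 2.9 kcal/mol.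

And a surrounding continuum? Going from the gas phase to a conductor-like polarizable continuum model of acetonitrile at B3LYP-D3(BJ)/def2-SVP, in electronic energy, raises the barrier, counted from the separated molecules, by 5.1 kcal/mol. With the second model of that solvent, going from the gas phase to the SMD (solvation model based on density) continuum model of acetonitrile at B3LYP-D3(BJ)/def2-SVP, in electronic energy, raises the barrier, counted from the separated molecules, by 4.5 kcal/mol. Switch the solvent: going from the gas phase to a conductor-like polarizable continuum model of toluene at B3LYP-D3(BJ)/def2-SVP, in electronic energy, raises the barrier, counted from the separated molecules, by 2.9 kcal/mol. Finally, going from the gas phase to the SMD (solvation model based on density) continuum model of toluene at B3LYP-D3(BJ)/def2-SVP, in electronic energy, raises the barrier, counted from the separated molecules, by 1.5 kcal/mol.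

Where does the step lead? The path has a reaction energy of -46.8 kcal/mol in electronic energy between the minima at the two ends of the path at ωB97M-V/def2-TZVP//B3LYP-D3(BJ)/def2-SVP in the gas phase. The same path shows a reaction energy of -47.7 kcal/mol in electronic energy between the minima at the two ends of the path at B3LYP-D3(BJ)/def2-SVP in the gas phase. The step as a whole has a reaction energy of -61.8 kcal/mol in electronic energy between the separate, relaxed molecules of the two sides at ωB97M-V/def2-TZVP//B3LYP-D3(BJ)/def2-SVP in the gas phase. The blind forecast of -38.0 kcal/mol for the reaction energy in electronic energy between the separate, relaxed molecules of the two sides at ωB97M-V/def2-TZVP//B3LYP-D3(BJ)/def2-SVP in the gas phase came out 23.8 kcal/mol too high.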